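Methoxycarbonyl member: `CO[c:2]1[cH:8][cH:1]o[cH:6]1.COC(=O)[CH:9]=[O:5]>>COC(=O)[C@@H:9]1[C@@H:1]2O[C@@H:6]([C:2](OC)=[CH:8]2)[O:5]1`

Methyl member: `CO[c:2]1[cH:8][cH:1]o[cH:6]1.C[CH:9]=[O:5]>>CO[C:2]1=[CH:8][C@H:1]2O[C@@H:6]1[O:5][C@@H:9]2C`

Taken from left to right as drawn, the one reaction is a hetero-Diels-Alder reaction of a diene with a heterodienophile and so is the other.

Same in both members: the furan on the left-hand side, with ring carbons C1, C8, C2 and C6, a methoxy group on C2, and the ring oxygen between C1 and C6. Its partner on that side is an aldehyde with the carbonyl bond C9-O5. Each right-hand side is one bicyclic molecule built from the two left-hand molecules. Two bonds form, C1-C9 and C6-O5, and they close a six-membered ring of C1, C9, O5, C6, C2 and C8, with the former furan oxygen bridging C1 and C6. No bond is gone outright. C9-O5 drops to a single bond, C1-C8 and C2-C6 each drop to a single bond, and C8-C2 rises to a double bond.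

The one changed group is the methoxycarbonyl group of the methoxycarbonyl member, which is a methyl group in the methyl member. On the left-hand side it sits directly on the carbonyl carbon C9. On the right-hand side it sits on the same atom, now a ring carbon bonded to C1 and O5, so in both members it stands on an atom whose bonds change.

The same structures, those optimised at B3LYP-D3(BJ)/def2-SVP, are used at both levels; the reaction energies compared are electronic ones, for the gas phase; one definition serves both members: right-hand side less left-hand side, taken between the separate, relaxed molecules of the two sides; a difference of 1.0 kcal/mol or less is too close to call; above that, the lower reaction energy is the more negative or less positive one.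

The methoxycarbonyl member's reaction energy at B3LYP-D3(BJ)/def2-SVP amounts to -4.3 kcal/mol, the methyl member's to 0.8 kcal/mol: a difference of 5.1 kcal/mol, and the methoxycarbonyl member lies lower.

Taken at B3LYP-D3(BJ)/def2-TZVP, the reaction energy is -0.5 kcal/mol in the methoxycarbonyl member's case and 4.9 kcal/mol in the methyl member's; the two differ by 5.4 kcal/mol, with the methoxycarbonyl member the lower.

The difference, the methyl member's reaction energy less the methoxycarbonyl member's, is itself a reaction energy: that of a formal exchange, the methyl member's reaction run forwards and the methoxycarbonyl member's run backwards.

As the level changes, the methoxycarbonyl member's reaction energy shifts by +3.8 kcal/mol, the methyl member's by +4.1 kcal/mol; the difference between the two changes by 0.3 kcal/mol, from +5.1 kcal/mol to +5.4 kcal/mol.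

In this class, where 527 pairs of 530 reactions are counted, signs aside, the median is 6.7 kcal/mol for a reaction energy's shift and 0.4 kcal/mol for a difference's change, and 1.0 kcal/mol bounds the change in eight pairs out of ten; ranking is possible at B3LYP-D3(BJ)/def2-SVP for 381 pairs: at B3LYP-D3(BJ)/def2-TZVP the ranking comes out the same in 360, opposite in 2, too close to call in 19; this pair is part of that count.

For one more pair from the class, carry the difference at B3LYP-D3(BJ)/def2-SVP over unchanged; eight times out of ten the difference at B3LYP-D3(BJ)/def2-TZVP lies within 1.0 kcal/mol of that; the ranking is kept in 360 of 381 ranked pairs; for a single reaction energy the median shift is 6.7 kcal/mol, two times the difference's 0.4 kcal/mol or more; the 1.0 kcal/mol reflects how the differences scatter, not how accurate either level is.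

In this pair the difference changes by 0.3 kcal/mol, within the rule's 1.0 kcal/mol; the ranking is the same both times: the methoxycarbonyl member lies lower at B3LYP-D3(BJ)/def2-SVP and at B3LYP-D3(BJ)/def2-TZVP.

How often such an estimate holds was counted on some computed cases of the class; for further cases it may hold less often.

B3LYP-D3(BJ)/def2-TZVP puts the reaction energies too high: on the same geometries ωB97M-V/def2-TZVP gives -9.2 kcal/mol for the methoxycarbonyl member and -3.6 kcal/mol for the methyl member. In electronic energy the step for the methyl member is therefore downhill, not uphill.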